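The bonds stay the same on both sides of this step, and that is the first thing to hold on to when you ask what happens to this amide. Every atom keeps its partners from start to end, and only the way the parts face one another is in play. Here is the molecule: `C1[CH2:5][N:1]([C:2]([CH2:6]C)=[O:3])[CH2:4]CCN(C1)S(=O)(c1ccc(F)cc1)=O`.

What happens here is a rotation about the carbon-nitrogen bond of a tertiary amide.

Start at the axis and read outward. C2 is the carbonyl carbon: it holds O3 by a double bond, and it holds C6, the inner carbon of an ethyl group. N1 holds C2 and also two ring carbons, C4 and C5, and these belong to a saturated ring whose far side carries a second nitrogen. That second nitrogen bears a sulfonyl group, which leads to a benzene ring with fluorine opposite the sulfur. The groups to watch are the ones directly on C2 and N1.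

The energies and structures were produced by a neural network potential, OrbMol v2.

That gives us three geometries to read, and the drawing leaves several questions open. Which ring carbon faces O3, and does that change? Are the two ends truly different forms? Where do the ring carbons go on the way over the top? Does N1 keep its shape there, and what happens to the C2-N1 bond? What does the passage cost?

Take the sides first. The side of O3 is held by C4 at the outset and by C5 at the finish. The drawing makes C4 and C5 equivalent: the two ends differ only in how the rest is folded.

Now follow the turning itself. At the top the torsion O3-C2-N1-C4 comes to 70°; it is about -5° at the outset and about 165° at the finish. The dihedral angle O3-C2-N1-C5 is about -165° at the outset, -68° at the top and about 5° at the finish. At the top both groups on N1 lean toward O3, one on each face of the carbonyl plane.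

Next comes the nitrogen. At the top the angle sum at N1 comes to about 345°; it is 357° at the outset and 357° at the finish. C2-N1 goes from 1.37 Å at the outset to 1.44 Å at the top and to 1.37 Å at the finish.

Look also at the carbonyl carbon and its other bonds. At the outset C2-O3 is 1.22 Å, at the top 1.21 Å, at the finish 1.22 Å. C2-C6 is 1.52 Å at the outset, 1.50 Å at the top and 1.52 Å at the finish.

OrbMol v2 was built to copy ωB97M-V/def2-TZVPD.

With the shapes read, we can turn to the energies.

Barriers count from the starting form, as gas-phase electronic energy.

The climb to the top takes a barrier of 16.7 kcal/mol.

The barrier is that of a single starting conformer.

End minus start comes to 0.1 kcal/mol, and the two count as level.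

Only one of the two paths over the top was computed.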